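What can be read off the drawing before any number is trusted? The ethoxy member runs as `CCO[C:2]1=[CH:9][CH:5]=[CH:6][C:4](C)(C)[S:7]1>>CCO[C:2](/[CH:9]=[CH:5]\[CH:6]=[C:4](C)C)=[S:7]`. Its partner in this comparison is `C[C:4]1(C)[CH:6]=[CH:5][CH:9]=[C:2](c2cccnc2)[S:7]1`, with a 3-pyridyl ring in place of the ethoxy group. Each reactant holds a six-membered ring with one sulfur atom in it. S7 is bonded to C4, which carries two methyl groups, and to C2, which carries the group that varies. The one bond drawn as breaking is S7-C4, and S7-C2, C5-C9 and C4-C6 rise to double bonds, while C2-C9 and C5-C6 drop to single bonds. The change sits on C2, next to S7, an end of the breaking bond.

What should such a swap do? The forecaster reasoned that the breaking bond would be polarized, with partial positive charge on C4 and partial negative charge on S7. The forecaster expected the ethoxy group to push lone-pair density through C2 into sulfur and to stabilize the developing thiocarbonyl. It reasoned that the 3-pyridyl ring would pull density away from C2. The forecaster concluded that the ethoxy member would have the clearly lower barrier, and it guessed a figure for the gap.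

Now the barriers. The level here is ωB97M-V/def2-TZVP//B3LYP-D3(BJ)/def2-SVP in the gas phase and the kind of energy electronic energy, save where another is named; a barrier is measured from the reactant at its lowest located minimum. The blind forecast that the ethoxy member would have the lower barrier holds: the barrier in electronic energy above the reactant at its lowest located minimum at ωB97M-V/def2-TZVP//B3LYP-D3(BJ)/def2-SVP in the gas phase for the ethoxy member, 25.4 kcal/mol, is lower than that for the 3-pyridyl member, 32.1 kcal/mol. How wide is the gap between the two members? The barrier in electronic energy above the reactant at its lowest located minimum at ωB97M-V/def2-TZVP//B3LYP-D3(BJ)/def2-SVP in the gas phase of the 3-pyridyl member lies 6.7 kcal/mol above that of the ethoxy member. The blind forecast of 4.0 kcal/mol for the gap by which the ethoxy member would lie below the other, both barriers taken in electronic energy above the reactant at its lowest located minimum at ωB97M-V/def2-TZVP//B3LYP-D3(BJ)/def2-SVP in the gas phase, came out 2.7 kcal/mol too small.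

What of the structures at the top of each barrier? The terms come first: charges are IAO charges and bond orders are Wiberg bond orders in the IAO basis, at B3LYP-D3(BJ)/def2-SVP. Where on the path does each saddle point stand? The transition state is late in both members. The breaking bond has two ends, and the end bonded to C2 is S7. What charge does it carry? The charge on S7 at the transition state of the ethoxy member, -0.15 e, is more negative than that at the transition state of the 3-pyridyl member, -0.12 e. And the other end, C4, with its two methyl groups? The charge on C4 at the transition state of the ethoxy member, 0.13 e, and that at the transition state of the 3-pyridyl member, 0.13 e, are about the same.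

Where does the step end for each member? The reaction energy in electronic energy between the reactant and the product, each at its lowest located minimum at ωB97M-V/def2-TZVP//B3LYP-D3(BJ)/def2-SVP in the gas phase for the ethoxy member, 5.5 kcal/mol, is lower than that for the 3-pyridyl member, 20.1 kcal/mol. One question remains for a sceptic: how far do the barriers hang on the method? The barrier in electronic energy above the reactant at its lowest located minimum at B3LYP-D3(BJ)/def2-SVP in the gas phase for the 3-pyridyl member, 24.5 kcal/mol, is higher than that for the ethoxy member, 16.4 kcal/mol.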